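Question: for the step `C=[CH:1][N:6](N)[C:8](C)=[O:2]>>C=[CH:1][O:2]/[C:8](C)=[N:6]/N`, which bonds change between which atoms, and what does the calculation give for its barrier?

The ring in which the bonds change holds four atoms at the saddle point: C1, N6, C8 and O2. What changes in this step is this: a carbon-oxygen bond forms, a carbon-nitrogen bond breaks, a carbon-nitrogen single bond becomes a double bond and a carbon-oxygen double bond becomes a single bond; the class of this step holds steps that start from one molecule, taken from two public data sets and computed anew, that share one pattern of such changes with it. Of a structure only the changing bonds, and which of them have an atom in common, decide on membership; 10 non-hydrogen atoms is the largest member's size.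

The reactant is an acetyl hydrazide that carries a vinyl group on N6. This nitrogen bears three groups: the vinyl group through C1, an amino group, and the acetyl group through C8. C1 is the inner vinyl carbon, with one hydrogen and a double bond to a terminal methylene. C8 is the carbonyl carbon; it bears a methyl group and the double bond to O2, and O2 bears nothing else. The molecule is neutral and open-chained, with a formal charge on none of its atoms. In the step, C1-O2 forms between the vinyl carbon and the carbonyl oxygen, and N6-C1 breaks. N6-C8 rises to a double bond and C8-O2 drops to a single bond. The product is a vinyl hydrazonate: O2 now links C8 to the vinyl group at C1, N6 bears the amino group and the double bond to C8, and C8 bears the methyl group, O2 and N6.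

Measured from the minimum at the reactant end of the path, the two barriers share one level, B3LYP-D3(BJ)/def2-SVP, which also gave geometries and harmonic frequencies; the gas counts as ideal, 1 atm, 298.15 K; in this class one molecule passes through the saddle point. A Gibbs free energy of activation adds to the electronic barrier the changes in zero-point energy, thermal enthalpy and, times minus the temperature, entropy. This step's barrier is 62.0 kcal/mol in electronic energy and 59.9 kcal/mol in free energy: a correction of -2.1 kcal/mol. The class is counted over 111 steps: their median correction is -2.3 kcal/mol, and four in five of them fall between -3.1 kcal/mol and -1.1 kcal/mol; the step told here lies inside that range. For a further step of the class: its electronic barrier less 2.3 kcal/mol, margin 1.2 kcal/mol: enough in at least four of five counted steps. The rule's answer for this step is 59.7 kcal/mol, the calculated barrier 59.9 kcal/mol; they part by 0.2 kcal/mol: inside the margin.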